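In `C[C:7](C)=[N+:5]=[N-:8].FC(F)(F)[N:6]=[CH2:3]>>C[C:7]1(C)[N:5]=[N:8][N:6](C(F)(F)F)[CH2:3]1` the bonds to be made are C7-C3 and N8-N6, and each of C7-N5 and C3-N6 drops to a single bond. The step drawn here, read from left to right, is a 1,3-dipolar cycloaddition of a diazo compound to an imine. The left side holds two molecules. The diazo compound `C[C:7](C)=[N+:5]=[N-:8]` has C7 as its carbon end, drawn double-bonded to N5, which carries a formal positive charge; N5 is drawn double-bonded to the terminal nitrogen N8, which carries a formal negative charge. C7 bears two methyl groups. The imine `FC(F)(F)[N:6]=[CH2:3]` has a methylene end, C3, drawn double-bonded to N6, and N6 bears a trifluoromethyl group. The right side holds one molecule, `C[C:7]1(C)[N:5]=[N:8][N:6](C(F)(F)F)[CH2:3]1`, and no atom in it carries a formal charge. C7-C3 is a new carbon-carbon bond, joining the carbon end of the diazo compound to the methylene end of the imine; N8-N6 is a new nitrogen-nitrogen bond, joining the terminal nitrogen of the diazo compound to the nitrogen of the imine. The product is a five-membered ring of three nitrogen atoms and two carbon atoms. Each reactant contributes one connected stretch of it: three atoms, C7, N5 and N8, from the diazo compound, and two, C3 and N6, from the imine. In this class two molecules become one; energies, geometries and harmonic frequencies alike come from B3LYP-D3(BJ)/def2-SVP, gas phase; each reaction energy is the difference between the separate, relaxed molecules of the two sides: what the product side has, less what the reactant side has; free energies are for ideal gases at 298.15 K, each species at 1 atm. The electronic reaction energy of this step, -30.2 kcal/mol, becomes -12.3 kcal/mol in free energy: the correction amounts to +17.9 kcal/mol. The entropy term alone comes to +14.9 kcal/mol: the product is one molecule where two moved and turned freely, and that motion is now vibration; the rest of the correction, +3.0 kcal/mol, is zero-point energy and thermal enthalpy. For the 22,021 computed steps of whatever class in which two molecules become one, the largest with 28 non-hydrogen atoms, the middle one of the corrections is +18.1 kcal/mol; four in five stay between +16.1 kcal/mol and +19.7 kcal/mol; for a similar step of a class not counted here: add 18.1 kcal/mol to its electronic reaction energy; margin 2.0 kcal/mol. The margin is too narrow for some kinds of joining, though, whose correction is only about 15 kcal/mol. +18.6 kcal/mol is the median correction of 68 counted steps of this one class; four in five of them lie from +17.5 kcal/mol to +19.5 kcal/mol; this step lies inside that range. The reaction energy in free energy of a further step of this class is estimated by its electronic reaction energy plus 18.6 kcal/mol, the margin being 1.1 kcal/mol, that range's farthest reach from its median; what the margin covers is the correction's spread, not the error of a reaction energy. The coarser rule, worked on this step, gives -12.1 kcal/mol where the calculation has -12.3 kcal/mol: 0.2 kcal/mol apart, inside the coarser rule's margin of 2.0 kcal/mol. Worked with the class's median, -30.2 kcal/mol plus 18.6 kcal/mol comes to -11.6 kcal/mol, 0.7 kcal/mol from the computed -12.3 kcal/mol, inside the class's margin of 1.1 kcal/mol; of the two the rule by the count of molecules lands nearer.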